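`C[C:9]12[NH:5][CH:8]=[N:2][CH:1]1[CH2:7]2`

A methyl group sits on C9, the ring-fusion carbon that also carries N5, C1 and the methylene carbon C7. N5 bears a hydrogen and is joined to C8, C8 is doubly bonded to N2, and N2 is joined to C1. A five-membered ring thus runs through C9, N5, C8, N2 and C1, and C1, C7 and C9 form a three-membered ring fused to it. The reaction as drawn is `C[C:9]12[NH:5][CH:8]=[N:2][CH:1]1[CH2:7]2>>[H]/[N:5]=[CH:8]/[N:2]=[CH:1]\[C:9](C)=[CH2:7]`. Two bonds break, C1-C7 and C9-N5. C9-C7 rises to a double bond, C8-N5 rises to a double bond, C1-N2 rises to a double bond, and C8-N2 drops to a single bond.

The forecaster pictured a cyclic array of the six atoms C7, C1, N2, C8, N5 and C9. The forecaster reasoned that electron flow through this loop would be continuous, so it expected a single transition state and no intermediate. The forecaster reasoned that C1-C7 would be the weakest bond and would stretch first. It reasoned that C9-N5 would give way only once C9 started to become alkene-like. It thought that the methyl group would stabilise radical or cationic character developing at C9. The forecaster expected a large driving force from opening both rings and from the conjugated chain that would form. It concluded that the transition state should be early and should still resemble the bicycle. The forecaster reasoned that the barrier would pay for a sigma bond breaking ahead of the conjugation, and it expected the ring opening to lower that cost somewhat.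

Turning to the calculation, unless something else is named, an energy here is an electronic energy at B3LYP-D3(BJ)/def2-SVP in the gas phase, and a barrier is counted from the minimum at the reactant end of the path. For the changing bonds, bond orders are Wiberg bond orders in the IAO basis.

Where does the transition state lie? The transition state comes at 59% of the stretch of the path in which the bonds change. The bonds to read at that point are C1-C7 and C9-N5. 59% into the stretch of the path in which the bonds change, the electronic energy at B3LYP-D3(BJ)/def2-SVP in the gas phase stands at 53.2 kcal/mol above the minimum at the reactant end of the path; C1-C7 is 2.19 Å long (bond order 0.37), C9-N5 is 1.86 Å long (0.52). The climb to this saddle point amounts to a barrier in electronic energy above the minimum at the reactant end of the path at B3LYP-D3(BJ)/def2-SVP in the gas phase that comes to 53.2 kcal/mol. Beside it stands a barrier in electronic energy above the minimum at the reactant end of the path at ωB97M-V/def2-TZVP//B3LYP-D3(BJ)/def2-SVP in the gas phase that comes to 57.5 kcal/mol. On the height of the climb: the blind forecast of 30.0 kcal/mol for the barrier in electronic energy above the minimum at the reactant end of the path at B3LYP-D3(BJ)/def2-SVP in the gas phase lies 23.2 kcal/mol under the calculated value. The blind forecast that the transition state would be early does not hold: judged by how far the bond changes have come, the transition state is central. The forecast that the path would run in one stage holds: the path has a single stage.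

Do C1-C7 and C9-N5 change together or one after the other? C1-C7 reaches half of its change at 52% of the stretch of the path in which the bonds change, and C9-N5 reaches half of its change at 60% of that stretch. The blind forecast that C1-C7 would change before C9-N5 along the path has the numbers leaning in its favour: they put C1-C7 ahead, though not by enough on every measure for a firm call.

Then the same two bonds, C1-C7 and C9-N5, come up once more. 97% into the stretch of the path in which the bonds change, the electronic energy at B3LYP-D3(BJ)/def2-SVP in the gas phase stands at 32.6 kcal/mol above the minimum at the reactant end of the path; C1-C7 is 2.31 Å long (bond order 0.04), C9-N5 is 2.26 Å long (0.09). The point at 97% of that stretch is not the path's end: its energy stands 21.9 kcal/mol above the minimum at the product end of the path. The step has a reaction energy in electronic energy between the minima at the two ends of the path at B3LYP-D3(BJ)/def2-SVP in the gas phase that comes to 10.7 kcal/mol. The blind forecast of a large driving force does not hold at this level: the step is uphill between these minima.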